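How high is the barrier when an iron hydride meets an aryl ketone? The step runs as follows: `C#CCCC[C:9](c1cc2c(c(C(C)(C)C)c1)OCC2)=[O:8].[FeH2:4]<-1<-2(<-[P:1](C)(CC[NH:5]2CC[P:6]1(C)C)C)<-[C-]#[O+]>>C#CCCC[C@H:9](c1cc2c(c(C(C)(C)C)c1)OCC2)[O-:8].[FeH+:4]<-1<-2(<-[P:6](C)(C)CC[NH:5]2CC[P:1]1(C)C)<-[C-]#[O+]`. In kind, the step is a hydride transfer from iron to a carbonyl carbon, which gives an ion pair. As drawn, C9-H4a forms while Fe4-H4a breaks. Both energies and geometries come from OrbMol v2, which is a neural network potential. The two drawn molecules form a single complex at the start. The ligands on Fe4 at the start include carbon monoxide and an amine pincer with two dimethylphosphino arms. Fe4 also carries H4a and H4b as hydrides, and N5 carries H5. The carbonyl carbon C9 bonds to O8, to an aryl ring bearing a tert-butyl group and a fused oxygen ring, and to a chain that ends in an alkyne.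

The forecaster saw the drawing, the kind of step, the method and a note on the starting form, and no number. The forecaster took H4a to be loosely held and strongly hydridic, given the strong donor across the metal from each hydride. It judged that the compact methyl groups on phosphorus left the ketone an easy approach, and that H5 on N5 would hold O8 ever more tightly as charge built on oxygen, which pointed to a low barrier. Against this it weighed a only moderately electrophilic C9, for the ring oxygen fed electrons into the aryl ring and reduction gave up conjugation. It set aside the tert-butyl group as remote and the alkyne chain as a spectator. It reckoned that separating charge in the gas phase cost energy, while the new bond at C9 and the attraction within a tight ion pair repaid most of that cost and left the step a little uphill. From a small barrier and an uphill step it pictured a fairly central saddle point, leaning slightly towards the product, with H4a only a little way out from its usual distance to iron.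

OrbMol v2 imitates ωB97M-V/def2-TZVPD, and a small network taught at this level on like steps corrected the electronic energies. All three points were computed with paired spins, as a singlet. Zero-point energy is left out of the electronic energies, while a hydrogen moves in this step. Numbers mean gas-phase electronic energy, counted from the starting form. The calculation returns a climb of 6.9 kcal/mol to the saddle point. One conformer and arrangement of the partners was followed, and a lower one may exist. The guess of 9.5 kcal/mol for the barrier ended up 2.6 kcal/mol too high. The second minimum sits 2.8 kcal/mol above the first. The form after the step then faces a barrier that comes to 4.1 kcal/mol for the way back. For the end minus the start the guess was 5.0 kcal/mol, 2.2 kcal/mol too high. At the saddle point C9-H4a measures 1.63 Å, and Fe4-H4a measures 1.64 Å in the transition structure. On C9-H4a in the transition state the forecaster offered 1.62 Å, which is 0.01 Å too short, and on Fe4-H4a at the saddle point the forecaster said 1.67 Å, which is 0.03 Å too long. O8···H5 measures 1.86 Å in the transition state, and N5-H5 is 1.03 Å at the transition state. At the saddle point O8-C9 reads 1.25 Å. Fe4-H4b stands at 1.55 Å at the transition state. Fe4-P1 comes to 2.19 Å in the transition state, and Fe4-P6 is 2.17 Å at the transition state. No bond lengths are given for the start and the end, as too few were checked. Though it is not drawn, at the end H4a is still held by Fe4 as well. At the end H5 is still on N5 and holds O8, and the two ions lie together as a pair.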